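The structures in `Br[C:3]#[N+:4][O-:6].C/[CH:1]=[CH:5]/c1ccc(C(F)(F)F)cc1>>C[C@@H:1]1[O:6][N:4]=[C:3](Br)[C@H:5]1c1ccc(C(F)(F)F)cc1` place a bromine atom on C3, which is tied to N4 by a triple bond, and N4 in turn carries O6; the drawing gives N4 a formal positive charge and O6 a formal negative charge. In the other reactant, C1 and C5 share a double bond: C1 bears a methyl group and C5 bears a phenyl ring with a trifluoromethyl group at the position opposite the attachment. The step drawn here, read from left to right, is a 1,3-dipolar cycloaddition of a nitrile oxide to an alkene. Two bonds form, C3-C5 and O6-C1. Each end of the chain C3, N4, O6 thus meets one carbon of the double bond: C3, with its bromine, meets C5, the carbon with the aryl ring, and O6 meets C1, the carbon with the methyl group. C5-C1 drops to a single bond. C3-N4 stands as a triple bond on the left of the arrow and as a double bond on the right, and the formal charges of N4 and O6 are absent from the product. The product is a five-membered ring. Its ring atoms run C1, O6, N4, C3, C5 and back to C1, and bromine, methyl and aryl stay on the carbons that carried them in the reactants.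

From here the calculation takes over. Unless something else is named, an energy here is an electronic energy at B3LYP-D3(BJ)/def2-SVP in the gas phase and a barrier is counted from the complex of the two partners. In addition, charges are IAO charges and bond orders are Wiberg bond orders in the IAO basis. The path runs in one stage. The atoms to watch are the pairs C3 with C5 and O6 with C1. 1% of the way along the stretch of the path in which the bonds change, the electronic energy at B3LYP-D3(BJ)/def2-SVP in the gas phase lies 7.7 kcal/mol above the complex of the two partners; C3-C5 measures 2.59 Å (bond order 0.05), O6-C1 measures 2.60 Å (0.05). Where does the transition state lie? The transition state lies at 29% of the stretch of the path in which the bonds change. What do the same two pairs of atoms look like there? 29% of the way along the stretch of the path in which the bonds change, the electronic energy at B3LYP-D3(BJ)/def2-SVP in the gas phase lies 12.4 kcal/mol above the complex of the two partners; C3-C5 measures 2.26 Å (bond order 0.25), O6-C1 measures 2.35 Å (0.20). How high is that point? The calculation finds a 12.4 kcal/mol barrier at B3LYP-D3(BJ)/def2-SVP in the gas phase, in electronic energy, above the complex of the two partners, and right beside it stands a 15.1 kcal/mol barrier at ωB97M-V/def2-TZVP//B3LYP-D3(BJ)/def2-SVP in the gas phase, in electronic energy, above the complex of the two partners. Is this transition state early or late by the bond orders? Early or late is judged here by the bond orders: on average the two forming bonds have come 24% of their way at the transition state (early under 40%, late over 60%), which makes it early; the place on the way, in per cent of the stretch, is a second measure. C3 with C5 and O6 with C1 are then read once more. 50% of the way along the stretch of the path in which the bonds change, the electronic energy at B3LYP-D3(BJ)/def2-SVP in the gas phase lies 7.8 kcal/mol above the complex of the two partners; C3-C5 measures 2.02 Å (bond order 0.53), O6-C1 measures 2.16 Å (0.41). The point at 50% of that stretch is not the path's end: its energy stands 48.5 kcal/mol above the minimum at the product end of the path. For the step the calculation gives a -40.7 kcal/mol reaction energy at B3LYP-D3(BJ)/def2-SVP in the gas phase, in electronic energy, between the minima at the two ends of the path. For steps of this kind the more reliable ωB97M-V/def2-TZVP puts the reaction energy about 10 kcal/mol lower than B3LYP-D3(BJ)/def2-SVP does, which would make it about -51 kcal/mol for this step.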